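`CC(=O)/[CH:8]=[N+:1](/C)[O-:7].CC(=O)N[CH:5]=[CH2:3]`

The bonds to be made are C8-C3 and O7-C5, and the reaction as drawn is `CC(=O)/[CH:8]=[N+:1](/C)[O-:7].CC(=O)N[CH:5]=[CH2:3]>>CC(=O)N[C@H:5]1[O:7][N:1](C)[C@@H:8](C(C)=O)[CH2:3]1`. C8-N1 drops to a single bond, and C3-C5 drops to a single bond. The drawing marks no bond as breaking outright: every atom of the two partners stays attached to its old neighbours. The step drawn here, read from left to right, is a 1,3-dipolar cycloaddition of a nitrone to an alkene.

Take the two molecules one at a time. The nitrone is `CC(=O)/[CH:8]=[N+:1](/C)[O-:7]`. C8 bears a hydrogen and an acetyl group and is doubly bonded to N1. N1 carries the positive formal charge and a methyl group, and O7, singly bonded to N1, carries the negative formal charge. N1 is the middle atom of the dipole, with C8 and O7 at its two ends. The alkene is `CC(=O)N[CH:5]=[CH2:3]`. C5 bears a hydrogen and the nitrogen of the acetamido group, and C3 is a methylene end.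

The product is `CC(=O)N[C@H:5]1[O:7][N:1](C)[C@@H:8](C(C)=O)[CH2:3]1`, which holds a five-membered ring running from O7 through N1, C8, C3 and C5 and back to O7. C5 now bears O7, C3, the acetamido nitrogen and a hydrogen. C8 bears N1, C3, the acetyl group and a hydrogen, and C3 is a methylene link between them. N1 and O7 are neutral in the drawn product. The transition state followed here is exo, with the carbonyl of the acetyl group on C8 s-trans to the C8-N1 double bond.

What follows is electronic energy at B3LYP-D3(BJ)/def2-SVP in the gas phase, with each barrier counted from the complex of the two partners, wherever nothing else is named. By bond order is meant the Wiberg bond order in the IAO basis.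

How far apart do C8 and C3, and O7 and C5, stand on the climb? The point at 26% of the stretch of the path in which the bonds change has an electronic energy at B3LYP-D3(BJ)/def2-SVP in the gas phase of 12.2 kcal/mol above the complex of the two partners, with 2.35 Å for C8-C3 (bond order 0.19), 2.42 Å for O7-C5 (0.13).

Where does the transition state lie? The transition state is reached at 45% of the stretch of the path in which the bonds change.

How far have the forming bonds got there? At the transition state the two forming bonds stand, on average, at 38% of their change in bond order; under 40% counts as early and over 60% as late, so it is early; the per cent of the stretch measures something else, the place on the way.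

How high is that transition state? The calculation gives a 15.5 kcal/mol barrier at B3LYP-D3(BJ)/def2-SVP in the gas phase, in electronic energy, above the complex of the two partners. Beside it stands a 17.3 kcal/mol barrier at ωB97M-V/def2-TZVP//B3LYP-D3(BJ)/def2-SVP in the gas phase, in electronic energy, above the complex of the two partners.

The path runs in one stage. Past the barrier, how far have C8-C3 and O7-C5 come? The point at 98% of the stretch of the path in which the bonds change has an electronic energy at B3LYP-D3(BJ)/def2-SVP in the gas phase of 10.2 kcal/mol below the complex of the two partners, with 1.56 Å for C8-C3 (bond order 0.95), 1.60 Å for O7-C5 (0.80). From the point at 98% of that stretch the energy has 7.9 kcal/mol yet to fall to the minimum at the product end of the path. The step has a -18.1 kcal/mol reaction energy at B3LYP-D3(BJ)/def2-SVP in the gas phase, in electronic energy, between the minima at the two ends of the path. This step's reaction energy is better taken from ωB97M-V/def2-TZVP, which on the same geometries gives -27.1 kcal/mol.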